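`[CH3:8][OH:9].C[C:6](C)=[N:5]c1c(F)c(F)c(F)c(F)c1F`

Two methyl groups sit on C6 of the imine, and a pentafluorophenyl ring sits on its nitrogen N5, in the reaction `[CH3:8][OH:9].C[C:6](C)=[N:5]c1c(F)c(F)c(F)c(F)c1F>>[CH2:8]=[O:9].C[CH:6](C)[NH:5]c1c(F)c(F)c(F)c(F)c1F`. As drawn, from left to right, this step is an uncatalysed transfer of two hydrogens from an alcohol to an imine.

The alcohol is methanol, `[CH3:8][OH:9]`. Its carbon C8 bears three hydrogens, one of them named H8, and its oxygen O9 bears H9. C8 and O9 are joined by a single bond, and each has hydrogen as its one other kind of neighbour. The imine is `C[C:6](C)=[N:5]c1c(F)c(F)c(F)c(F)c1F`. C6 bears the two methyl groups and a double bond to N5, and it carries no hydrogen. N5 carries none either: its neighbours are C6 and one carbon of the ring. That ring has six carbons, and five of them bear one fluorine each. The sixth is the carbon joined to the imine nitrogen, so both ring positions next to it hold fluorine.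

Four heavy atoms take part in the change, two from each molecule. H8-C8 breaks and H8-C6 forms, which carries one hydrogen from carbon to carbon. O9-H9 breaks and H9-N5 forms, which carries the other hydrogen from oxygen to nitrogen. C8-O9 rises to a double bond, and C6-N5 drops to a single bond. C8 and C6 stay apart as drawn, as do O9 and N5, and the methyl groups and the ring keep their places on C6 and N5. New on the product side are the carbon-oxygen double bond of formaldehyde, `C=O`, and, in the amine `C[CH:6](C)[NH:5]c1c(F)c(F)c(F)c(F)c1F`, a hydrogen on C6 and a hydrogen on N5.

Both barriers count from the separated molecules, at B3LYP-D3(BJ)/def2-SVP in the gas phase, with geometries and harmonic frequencies of that level; in this class two molecules meet at the saddle point. The energy that vibrations keep at absolute zero, the zero-point energy, differs between starting point and saddle point: that difference is added. A correction of -1.7 kcal/mol leads from 23.5 kcal/mol in electronic energy to 21.8 kcal/mol with zero-point energy. In the 76 reactions counted for this class the median correction is -1.3 kcal/mol, four in five from -2.0 kcal/mol to -0.7 kcal/mol. Among these reactions a correction of -1.3 kcal/mol brought the electronic barrier to the one with zero-point energy, within a margin of 0.7 kcal/mol, in at least four cases in five. What the median correction gives here, 22.2 kcal/mol, misses the computed 21.8 kcal/mol by 0.4 kcal/mol: inside the margin. On the same geometries the more reliable ωB97M-V/def2-TZVP gives this step an electronic barrier of 34.8 kcal/mol.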